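Two bonds have to be made in `COC(=O)[N:5]=[N+:2]=[N-:6].CC(=O)OCC[C:9]#[CH:3]>>COC(=O)[n:5]1[n:2][n:6][c:9](CCOC(C)=O)[cH:3]1`: N5-C3 and N6-C9. No bond breaks as drawn, and every atom of both reactants stands in the product.

The step drawn here, read from left to right, is a 1,3-dipolar cycloaddition of an azide to an alkyne.

What do the structures say about the atoms involved? N5 carries the methoxycarbonyl group, and N6 is the terminal nitrogen of the azide. C3 is the alkyne carbon that bears hydrogen, and C9 is the one that bears the chain ending in the acetate ester. N5 ends up bonded to C3, and N6 to C9. The product `COC(=O)n1cc(CCOC(C)=O)nn1` holds a five-membered ring.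

How high is the saddle point between these two sides, and how far does that number differ from one level of theory to another? The saddle point and the minima on both sides were optimised at B3LYP-D3(BJ)/def2-SVP. Every other level named below is a single point on those geometries.

What follows is electronic energy at B3LYP-D3(BJ)/def2-SVP in the gas phase, with each barrier counted from the separated molecules, wherever nothing else is named. The calculation finds a 14.5 kcal/mol barrier above the separated molecules, in electronic energy at B3LYP-D3(BJ)/def2-SVP in the gas phase. The step as a whole comes with a reaction energy that comes to -69.9 kcal/mol between the separate, relaxed molecules of the two sides, in electronic energy at B3LYP-D3(BJ)/def2-SVP in the gas phase.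

Which numbers come from the first of the other levels? On those geometries the calculation yields an 18.8 kcal/mol barrier above the separated molecules, in electronic energy at B3LYP/6-31G(d)//B3LYP-D3(BJ)/def2-SVP in the gas phase. Beside it stands a reaction energy that comes to -63.8 kcal/mol between the separate, relaxed molecules of the two sides, in electronic energy at B3LYP/6-31G(d)//B3LYP-D3(BJ)/def2-SVP in the gas phase. Set against B3LYP-D3(BJ)/def2-SVP, B3LYP/6-31G(d)//B3LYP-D3(BJ)/def2-SVP raises the barrier, counted from the separated molecules, by 4.3 kcal/mol; both barriers are in electronic energy in the gas phase.

The next level keeps the functional of the optimisation and changes the basis set. What happens to the two numbers there? The barrier is now an 18.3 kcal/mol barrier above the separated molecules, in electronic energy at B3LYP-D3(BJ)/def2-TZVP//B3LYP-D3(BJ)/def2-SVP in the gas phase. The step comes with a reaction energy that comes to -61.0 kcal/mol between the separate, relaxed molecules of the two sides, in electronic energy at B3LYP-D3(BJ)/def2-TZVP//B3LYP-D3(BJ)/def2-SVP in the gas phase. Set against B3LYP-D3(BJ)/def2-SVP, B3LYP-D3(BJ)/def2-TZVP//B3LYP-D3(BJ)/def2-SVP raises the barrier, counted from the separated molecules, by 3.8 kcal/mol; both barriers are in electronic energy in the gas phase.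

With that basis set in place, a different functional comes next. What does it give? The saddle point now stands at a 24.2 kcal/mol barrier above the separated molecules, in electronic energy at M06-2X/def2-TZVP//B3LYP-D3(BJ)/def2-SVP in the gas phase. For the step as a whole there is a reaction energy that comes to -64.5 kcal/mol between the separate, relaxed molecules of the two sides, in electronic energy at M06-2X/def2-TZVP//B3LYP-D3(BJ)/def2-SVP in the gas phase. Set against B3LYP-D3(BJ)/def2-SVP, M06-2X/def2-TZVP//B3LYP-D3(BJ)/def2-SVP raises the barrier, counted from the separated molecules, by 9.7 kcal/mol; both barriers are in electronic energy in the gas phase.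

One level remains, with the same basis set again. Which barrier and which reaction energy belong to it? On the same geometries there is a 23.1 kcal/mol barrier above the separated molecules, in electronic energy at ωB97X-D/def2-TZVP//B3LYP-D3(BJ)/def2-SVP in the gas phase. With it comes a reaction energy that comes to -66.9 kcal/mol between the separate, relaxed molecules of the two sides, in electronic energy at ωB97X-D/def2-TZVP//B3LYP-D3(BJ)/def2-SVP in the gas phase. Set against B3LYP-D3(BJ)/def2-SVP, ωB97X-D/def2-TZVP//B3LYP-D3(BJ)/def2-SVP raises the barrier, counted from the separated molecules, by 8.6 kcal/mol; both barriers are in electronic energy in the gas phase.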